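Look at what sits on the reacting atoms in `CCC[CH2:8][C:5]Cl>>CCC/[CH:8]=[CH:5]/Cl`: C5 carries a chlorine and is bonded to C8, and C8 carries a propyl chain and two hydrogens, one of them H8. As drawn, from left to right, this step is a 1,2-shift of hydrogen in a singlet carbene. What do you have on the left? A carbene: as drawn, C5 has two bonds, one to chlorine and one to C8, and the molecule is a five-carbon chain with the chlorine on its end carbon. What do you have on the right? An alkene, with the propyl chain and the chlorine drawn trans across the double bond. Which bonds change? H8-C5 is new on the product side and H8-C8 is gone: H8 passes from C8 to C5. C8-C5 rises to a double bond. On the right, C5 bears chlorine and the former H8, and C8 bears the propyl chain and one remaining hydrogen. All energies are electronic energies in the gas phase; the geometries come from B3LYP-D3(BJ)/def2-SVP and stay the same at both levels; each reaction energy is taken between the reactant and the product, each at its lowest located minimum. At M06-2X/def2-TZVP this step's reaction energy is -61.0 kcal/mol; at ωB97M-V/def2-TZVP it is -58.6 kcal/mol: the reaction energy shifts by +2.4 kcal/mol. For this class (117 counted steps), the median shift is +2.5 kcal/mol and eight of ten fall between +1.8 kcal/mol and +3.1 kcal/mol; this step, one of those counted, lies inside that span. On a further step of the class, its reaction energy at M06-2X/def2-TZVP plus 2.5 kcal/mol stands for the one at ωB97M-V/def2-TZVP, give or take 0.7 kcal/mol, as far as that span reaches from the median; the margin is on the shift between the two levels alone, not on how accurate either level is. Applied to this step, the rule turns -61.0 kcal/mol into -58.5 kcal/mol (plus 2.5 kcal/mol), where ωB97M-V/def2-TZVP gives -58.6 kcal/mol; the two values lie 0.1 kcal/mol apart, inside the margin.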